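What can be read off the structures as drawn, before any calculation is trusted? In `Clc1ccc([C:8]#[N+:7][S-:9])cc1` a chloroaryl ring sits on C8, N7 stands next to C8, and S9 stands at the far end of the chain. In `C[C:4]#[CH:2]` a methyl group sits on C4, while C2 bears only a hydrogen. The aryl ring and the methyl group are the only substituents near the reacting atoms.

What has to be settled next is how the ends of the chain can meet the alkyne. Two new bonds form, one at each end of the chain, and the two ends can be paired with the two alkyne carbons in two ways. On the path named substituted carbon at sulfur, `Clc1ccc([C:8]#[N+:7][S-:9])cc1.C[C:4]#[CH:2]>>C[c:4]1[s:9][n:7][c:8](-c2ccc(Cl)cc2)[cH:2]1`, C8-C2 forms and S9-C4 forms. On the path named substituted carbon at carbon, `Clc1ccc([C:8]#[N+:7][S-:9])cc1.C[C:4]#[CH:2]>>C[c:4]1[c:8](-c2ccc(Cl)cc2)[n:7][s:9][cH:2]1`, C8-C4 forms and S9-C2 forms. The triple bonds C8-N7 and C2-C4 end up inside the new ring on either path. Each path gives a five-membered ring, `Cc1cc(-c2ccc(Cl)cc2)ns1` on the one and `Cc1csnc1-c1ccc(Cl)cc1` on the other.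

What might the structures alone suggest about the two barriers? The forecaster reasoned that the methyl group on C4 would push the larger coefficient of the alkyne's filled frontier orbital onto C2. It reasoned that the empty frontier orbital of the aryl-bearing molecule would be concentrated on C8, which would match C2 with C8. The forecaster argued that this pairing would keep the aryl ring away from the methyl group, while the rival pairing would make the two groups neighbours. The forecaster expected that the substituted carbon at sulfur path would have the lower barrier. The forecaster judged that both effects would be weak and that the gap would stay within what two weak effects could give.

A test of this needs a stated convention: unless something else is named, an energy here is an electronic energy at ωB97M-V/def2-TZVP on geometries from B3LYP-D3(BJ)/def2-SVP in the gas phase, and a barrier is counted from the separated molecules. On the order of the two barriers, the blind forecast that the substituted carbon at sulfur path would have the lower barrier holds: the barrier in electronic energy above the separated molecules at ωB97M-V/def2-TZVP//B3LYP-D3(BJ)/def2-SVP in the gas phase on the substituted carbon at sulfur path, 11.9 kcal/mol, is lower than that on the substituted carbon at carbon path, 13.3 kcal/mol. The blind forecast of 2.0 kcal/mol for the gap by which the substituted carbon at sulfur path would lie below the other, both barriers taken in electronic energy above the separated molecules at ωB97M-V/def2-TZVP//B3LYP-D3(BJ)/def2-SVP in the gas phase, came out 0.6 kcal/mol too large, which counts as a hit.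

How do the two paths stand against each other? The substituted carbon at sulfur path is favoured over the substituted carbon at carbon path, of the paths computed. Stated as a gap, the barrier in electronic energy above the separated molecules at ωB97M-V/def2-TZVP//B3LYP-D3(BJ)/def2-SVP in the gas phase of the substituted carbon at sulfur path lies 1.4 kcal/mol below that of the substituted carbon at carbon path.

An energy gap is one thing, and the structures behind it are another. Before anything can be said about those structures, the terms have to be fixed: the charges are IAO charges and the bond orders are of Wiberg's kind, in the IAO basis, at B3LYP-D3(BJ)/def2-SVP. How far has each path come at its saddle point? The transition state is early in both paths. Does either path stand apart in overall progress? The two paths are about the same in the mean share of their change in bond order that the two forming bonds have made and the charge on C8, all at the transition state.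

What about the balance between the two forming bonds? The synchronicity at the transition state of the substituted carbon at carbon path, 0.95, is larger than that at the transition state of the substituted carbon at sulfur path, 0.89. For the pairing of S9 with C2, the calculation adds a plain statement: at the transition state of the substituted carbon at carbon path, S9-C2 and C8-C4 are about equally far along.

Where does the charge sit? At the sulfur end of the chain, the charge on S9 at the transition state of the substituted carbon at carbon path, 0.05 e, is more positive than that at the transition state of the substituted carbon at sulfur path, 0.01 e. Next come the two alkyne carbons. One pairing has a charge of -0.07 e on C4 at the transition state of the substituted carbon at carbon path and a charge of -0.22 e on C2. The other pairing has a charge of 0.01 e on C4 at the transition state of the substituted carbon at sulfur path and a charge of -0.27 e on C2.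

And the two products? The reaction energy in electronic energy between the separate, relaxed molecules of the two sides at ωB97M-V/def2-TZVP//B3LYP-D3(BJ)/def2-SVP in the gas phase on the substituted carbon at sulfur path, -86.2 kcal/mol, is lower than that on the substituted carbon at carbon path, -84.4 kcal/mol.

One check remains: what do the two barriers look like at the level used for the geometries? The barrier in electronic energy above the separated molecules at B3LYP-D3(BJ)/def2-SVP in the gas phase on the substituted carbon at sulfur path, 7.8 kcal/mol, is lower than that on the substituted carbon at carbon path, 9.9 kcal/mol.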